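`c1c[c:7]([N:2]=[N+:9]=[N-:3])[n:4]cn1>>c1c[c:7]2[n:2][n:9][n:3][n:4]2cn1`

`COc1c[c:7]([N:2]=[N+:9]=[N-:3])[n:4]cn1>>COc1c[c:7]2[n:2][n:9][n:3][n:4]2cn1`

Each of the two reactions drawn here, read from left to right, is an azide-tetrazole ring closure.

One thing separates the two drawings: the hydrogen member has a hydrogen on a ring carbon where the methoxy member has a methoxy group, joined through its oxygen. Each starting molecule is a pyrimidine, a six-membered ring with two nitrogens, one of which is N4. Each carries an azide chain on C7, the ring carbon next to N4. The chain runs N2, N9, N3, with N2 bonded to C7 and N3 at the free end; as drawn, N9 carries a plus charge and N3 a minus charge. In both reactions one new bond forms, N4-N3, between the ring nitrogen and the free end of the chain, and no bond breaks. The changed carbon is neither a reacting atom nor next to one: it stands one ring carbon away from C7 and straight across the ring from N4. Each product has a five-membered tetrazole ring made of C7, N2, N9, N3 and N4, with four nitrogens, and it shares C7 and N4 with the six-membered ring. Neither product carries a formal charge, and the methoxy member's product keeps its methoxy group on the same carbon.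

A barrier means, for both members, the height above the reactant at its lowest located minimum; all barriers here are electronic energies in the gas phase; each structure is the one optimised at B3LYP-D3(BJ)/def2-SVP, whatever the level of its energy; at 1.0 kcal/mol or less a gap counts as too close to call.

For the hydrogen member the barrier at M06-2X/def2-TZVP is 24.0 kcal/mol, for the methoxy member it is 25.5 kcal/mol, a gap of 1.5 kcal/mol with the hydrogen member as the lower.

The barriers at ωB97M-V/def2-TZVP are 20.6 kcal/mol for the hydrogen member and 22.0 kcal/mol for the methoxy member; the gap is 1.4 kcal/mol, and the lower barrier is the hydrogen member's.

The change from M06-2X/def2-TZVP to ωB97M-V/def2-TZVP moves the hydrogen member's barrier by -3.4 kcal/mol and the methoxy member's by -3.5 kcal/mol; the gap between the two, counted as the methoxy member's barrier less the hydrogen member's, changes from +1.5 kcal/mol to +1.4 kcal/mol, by 0.1 kcal/mol.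

Across 424 counted pairs of 368 reactions in this class, a barrier's move has a median size of 3.5 kcal/mol, a gap's move one of 0.1 kcal/mol, and eight of ten gaps move by no more than 0.1 kcal/mol; among the 58 pairs with a called gap at M06-2X/def2-TZVP the order is the same at ωB97M-V/def2-TZVP for 51, the other way round for none and too close to call for 7; this pair is one of those counted.

If a further pair of this class is in question, the gap at M06-2X/def2-TZVP stands for the gap at ωB97M-V/def2-TZVP, give or take 0.1 kcal/mol in eight cases of ten; a single barrier is another matter: its median move, 3.5 kcal/mol, is at least twice the gap's, 0.1 kcal/mol; none of these numbers says how accurate either level is.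

With 0.1 kcal/mol, the move of this pair's gap lies within the 0.1 kcal/mol that eight of ten keep; the order of the two holds, with the hydrogen member the lower at M06-2X/def2-TZVP as at ωB97M-V/def2-TZVP.

How often such an estimate holds was counted on some computed cases of the class; for further cases it may hold less often.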